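Bonds to track in `C[C@@H:7]1[S:2][CH:4]=[C:5]1C1OCCO1>>C/[CH:7]=[C:5](\C1OCCO1)[CH:4]=[S:2]`: S2-C7 has to break, and no pair of unbonded atoms gets joined. The rest is reshuffling among bonds that already exist: S2-C4 rises to a double bond, C5-C7 rises to a double bond, and C4-C5 drops to a single bond. The reactant holds a four-membered ring with one sulfur in it. C7 carries the methyl group, C5 carries a five-membered ring with two oxygens, and that ring stays untouched on the right-hand side. C7 is a stereocentre on the left and an alkene carbon on the right.

The step drawn here, read from left to right, is a four-electron ring opening of a 2H-thiete.

Open points for later: how high is the barrier of this step, and how much does that number depend on what gets called the barrier? Which kind of energy, which level? And where does the step end up relative to the reactant?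

Fixing the convention now: unless the sentence names something else, read every energy as electronic energy at ωB97M-V/def2-TZVP on geometries from B3LYP-D3(BJ)/def2-SVP in the gas phase and every barrier as measured from the reactant at its lowest located minimum. Starting point for everything below: the calculation finds a barrier of 27.6 kcal/mol at ωB97M-V/def2-TZVP//B3LYP-D3(BJ)/def2-SVP in the gas phase, in electronic energy, above the reactant at its lowest located minimum.

Now a walk through the kinds of energy, one at a time, with the structures kept as they are. With zero-point energy included, the step has a barrier of 26.3 kcal/mol at ωB97M-V/def2-TZVP//B3LYP-D3(BJ)/def2-SVP in the gas phase, in electronic energy with zero-point energy, above the reactant at its lowest located minimum. The enthalpy of activation is the enthalpy difference between the saddle point and the reactant, with zero-point and thermal contributions counted in. For this ring opening, that means a barrier of 26.4 kcal/mol at ωB97M-V/def2-TZVP//B3LYP-D3(BJ)/def2-SVP in the gas phase, in enthalpy, above the reactant at its lowest located minimum. Free energy next, harmonic treatment to begin with: the step comes to a barrier of 26.0 kcal/mol at ωB97M-V/def2-TZVP//B3LYP-D3(BJ)/def2-SVP in the gas phase, in free energy (harmonic, 1 atm), above the reactant at its lowest located minimum. Switching the standard state, the step shows a barrier of 26.0 kcal/mol at ωB97M-V/def2-TZVP//B3LYP-D3(BJ)/def2-SVP in the gas phase, in free energy (harmonic, 1 M), above the reactant at its lowest located minimum. With the low modes treated separately, the figure is a barrier of 26.2 kcal/mol at ωB97M-V/def2-TZVP//B3LYP-D3(BJ)/def2-SVP in the gas phase, in free energy (low modes after Grimme, 1 atm), above the reactant at its lowest located minimum. Switching the standard state once more leaves a barrier of 26.2 kcal/mol at ωB97M-V/def2-TZVP//B3LYP-D3(BJ)/def2-SVP in the gas phase, in free energy (low modes after Grimme, 1 M), above the reactant at its lowest located minimum.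

Now the level of theory, geometries untouched, back to electronic energy. With the saddle point and the minima on both sides kept as optimised at B3LYP-D3(BJ)/def2-SVP, the barrier in electronic energy above the reactant at its lowest located minimum in the gas phase comes to 21.5 kcal/mol at B3LYP-D3(BJ)/def2-SVP, 21.6 kcal/mol at B3LYP-D3(BJ)/def2-TZVP, 26.7 kcal/mol at M06-2X/6-311+G(d,p), 27.1 kcal/mol at ωB97X-D/def2-SVP and 27.6 kcal/mol at ωB97M-V/def2-TZVP. The shifts against the geometry's own level go down one at a time. To begin, from B3LYP-D3(BJ)/def2-SVP to B3LYP-D3(BJ)/def2-TZVP//B3LYP-D3(BJ)/def2-SVP the barrier, counted from the reactant at its lowest located minimum, moves by 0.1 kcal/mol: the two values count as about the same; both barriers are in electronic energy in the gas phase. Next, from B3LYP-D3(BJ)/def2-SVP to M06-2X/6-311+G(d,p)//B3LYP-D3(BJ)/def2-SVP the barrier, counted from the reactant at its lowest located minimum, rises by 5.2 kcal/mol; both barriers are in electronic energy in the gas phase. And then, from B3LYP-D3(BJ)/def2-SVP to ωB97X-D/def2-SVP//B3LYP-D3(BJ)/def2-SVP the barrier, counted from the reactant at its lowest located minimum, rises by 5.6 kcal/mol; both barriers are in electronic energy in the gas phase.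

Last open point: where the step leads. The step has a 1.1 kcal/mol reaction energy at ωB97M-V/def2-TZVP//B3LYP-D3(BJ)/def2-SVP in the gas phase, in electronic energy, between the minima at the two ends of the path. The ring opening shows a -5.0 kcal/mol reaction energy at B3LYP-D3(BJ)/def2-SVP in the gas phase, in electronic energy, between the minima at the two ends of the path.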